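`CCO[C:9](=[CH2:6])[CH2:4][S@+:7](C)[CH2-:8]>>CCO[C:9]([CH2:6][CH2:8][S:7]C)=[CH2:4]`

`CC(C)C[C:9](=[CH2:6])[CH2:4][S@@+:7](C)[CH2-:8]>>CC(C)C[C:9]([CH2:6][CH2:8][S:7]C)=[CH2:4]`

Each of the two reactions drawn here, read from left to right, is a [2,3]-sigmatropic rearrangement of an allylic sulfonium or ammonium ylide.

What stays the same in both reactions is the reacting skeleton. Each reactant is an allylic sulfonium ylide: S7 carries a formal positive charge and bears a methyl group, the methylene carbon C8 with its formal negative charge, and the allylic methylene C4; C4 is joined to C9, and C9 is double-bonded to the terminal methylene C6. In the same step the new bond C6-C8 forms and C4-S7 breaks. C6-C9 drops to a single bond and C9-C4 rises to a double bond. At the transition state the reacting atoms C4, S7, C8, C6 and C9 form a ring of five atoms. The one group that is changed sits on C9: an ethoxy group, joined through its oxygen, in the ethoxy member, and an isobutyl group, joined through its methylene carbon, in the isobutyl member. C9 is an end of neither the forming nor the breaking bond; it stands next to C6, which gains a bond, and next to C4, which loses one. Each product is a neutral sulfide with a terminal alkene: C4 is now the methylene end of the double bond, and C9 carries the changed group and the chain of C6, C8, S7 and the methyl group.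

The kind of energy and the level stay the same throughout: electronic energy, at B3LYP-D3(BJ)/def2-SVP; one set of geometries, from the gas phase, serves both media; no lower barrier is named where the two lie within 1.0 kcal/mol; for either member a barrier is the height above the reactant at its lowest located minimum. In the gas phase the barrier is 4.2 kcal/mol for the ethoxy member and 2.0 kcal/mol for the isobutyl member: the isobutyl member has the lower barrier, by 2.2 kcal/mol. In a conductor-like polarizable continuum model of acetonitrile, the ethoxy member has a barrier of 5.1 kcal/mol and the isobutyl member one of 2.9 kcal/mol: the isobutyl member has the lower barrier, by 2.2 kcal/mol. Set against the gas phase, the conductor-like model of acetonitrile moves the ethoxy member's barrier by +0.9 kcal/mol and the isobutyl member's by +0.9 kcal/mol; the gap, the isobutyl member's barrier less the ethoxy member's, stays at -2.2 kcal/mol: unchanged to the tenth. Taking the counted pairs of the class together, 30 pairs of 38 reactions, a gap moves by 0.8 kcal/mol in the median where a barrier moves by 0.9 kcal/mol (sizes alone), and by 1.8 kcal/mol or less in eight pairs of ten; taken over the 15 pairs whose gap is called in the gas phase: the same order in the conductor-like model of acetonitrile in 10, the other order in none, too close to call in 5; the class's count takes in this pair too. Should a further pair of this class come up, the gap in the gas phase carries over to the conductor-like model of acetonitrile as it is, within 1.8 kcal/mol in eight cases of ten; a single barrier moves further, though by less than twice as much: 0.9 kcal/mol in the median against 0.8 kcal/mol; none of these numbers says how accurate the continuum model is. Worked on this pair: a move of 0.0 kcal/mol, within the allowance of 1.8 kcal/mol; the pair's order holds: the isobutyl member has the lower barrier in the gas phase and in the conductor-like model of acetonitrile.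

How often such an estimate holds was counted on some computed cases of the class; for further cases it may hold less often.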